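Let us draw one member on the board and read along its chain: `C[C:10]#[N+:1][CH-:3]/[C:5](C)=[C:8](/c1ccco1)[CH3:6]`. C10 carries a methyl group and a triple bond to nitrogen. N1 holds the formal positive charge, and its neighbour C3 holds the formal negative charge and one hydrogen. C5 carries a methyl group of its own and a double bond to C8. C8 carries two groups: the 2-furyl ring and the methyl carbon C6, and one of the hydrogens on C6 is H6.

Now the whole step as drawn: `C[C:10]#[N+:1][CH-:3]/[C:5](C)=[C:8](/c1ccco1)[CH3:6]>>C/[CH:10]=[N:1]/[CH:3]=[C:5](/C)[C:8](c1ccco1)=[CH2:6]`. H6 moves from C6 to C10, the carbon that carries the formal triple bond. H6-C10 forms and H6-C6 breaks. In the drawing, C6-C8 rises to a double bond, C8-C5 drops to a single bond, C5-C3 rises to a double bond, and N1-C10 drops to a double bond. The formal charges are gone from the product, `C=C(/C(C)=C\N=C\C)c1ccco1`, and its chain holds two carbon-carbon double bonds and one carbon-nitrogen double bond.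

All twelve members make this same change, and they differ in one place only: the group on C8. Where does that place stand relative to the moving hydrogen? C8 is bonded directly to C6, the carbon that gives up H6. Between C8 and C10, the carbon that takes H6 up, stand C5, C3 and N1. The reactants of the other members differ from the one we drew only there: `C[C:10]#[N+:1][CH-:3]/[C:5](C)=[C:8](\[CH3:6])F` has fluorine on C8, `CC#[N+][CH-]/C(C)=C(\C)C(C)=O` has the acetyl group, and `CC#[N+][CH-]/C(C)=C(\C)c1c(F)c(F)c(F)c(F)c1F` has the pentafluorophenyl ring.

We can sort the twelve by the atom bonded to C8. In the fluoro and chloro members that atom is a halogen. In the other ten it is carbon. Seven of those ten carry a six-membered carbon ring: phenyl, 4-chlorophenyl, 4-bromophenyl, 4-cyanophenyl, 3-cyanophenyl, 3,5-difluorophenyl and pentafluorophenyl. The numbers in the names say where on the ring the extra groups stand, counted from the carbon attached to C8. The 2-furyl ring has five ring atoms, one of them oxygen, and that oxygen is bonded to the attached carbon. That leaves two open groups: in isopropyl the attached carbon holds two methyl groups, and in acetyl it holds a carbonyl oxygen and one methyl group.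

So the questions for the board are these. How high is the barrier for each kind of group? Does a halogen on C8 give a different barrier from a ring on C8? And what else changes from member to member?

Before the first energy, the convention: what follows is electronic energy at ωB97M-V/def2-TZVP on geometries from B3LYP-D3(BJ)/def2-SVP in the gas phase, with each barrier counted from the minimum at the reactant end of the path, wherever nothing else is named.

We begin with the member we drew and its six-membered counterpart: the barrier in electronic energy above the minimum at the reactant end of the path at ωB97M-V/def2-TZVP//B3LYP-D3(BJ)/def2-SVP in the gas phase for the 2-furyl member, 12.4 kcal/mol, and that for the phenyl member, 12.7 kcal/mol, are about the same.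

The two halogens come next: the barrier in electronic energy above the minimum at the reactant end of the path at ωB97M-V/def2-TZVP//B3LYP-D3(BJ)/def2-SVP in the gas phase for the fluoro member, 14.0 kcal/mol, and that for the chloro member, 13.4 kcal/mol, are about the same.

For the open group with two methyl groups on its attached carbon, the calculation has a 13.4 kcal/mol barrier in electronic energy above the minimum at the reactant end of the path at ωB97M-V/def2-TZVP//B3LYP-D3(BJ)/def2-SVP in the gas phase for the isopropyl member.

Back to the rings, with a chlorine and a cyano group at the same ring position: the barrier in electronic energy above the minimum at the reactant end of the path at ωB97M-V/def2-TZVP//B3LYP-D3(BJ)/def2-SVP in the gas phase for the 4-chlorophenyl member, 12.6 kcal/mol, and that for the 4-cyanophenyl member, 12.5 kcal/mol, are about the same.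

A bromine on the ring now stands beside two fluorines: the barrier in electronic energy above the minimum at the reactant end of the path at ωB97M-V/def2-TZVP//B3LYP-D3(BJ)/def2-SVP in the gas phase for the 4-bromophenyl member, 12.5 kcal/mol, and that for the 3,5-difluorophenyl member, 12.7 kcal/mol, are about the same.

We pair the remaining carbonyl group with the remaining nitrile-bearing ring: the barrier in electronic energy above the minimum at the reactant end of the path at ωB97M-V/def2-TZVP//B3LYP-D3(BJ)/def2-SVP in the gas phase for the acetyl member, 12.1 kcal/mol, and that for the 3-cyanophenyl member, 12.5 kcal/mol, are about the same.

The ring with fluorine on all its free positions comes out with a 13.1 kcal/mol barrier in electronic energy above the minimum at the reactant end of the path at ωB97M-V/def2-TZVP//B3LYP-D3(BJ)/def2-SVP in the gas phase for the pentafluorophenyl member.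

Over all twelve, the board now holds a range of 1.9 kcal/mol between the lowest and the highest value of the barrier in electronic energy above the minimum at the reactant end of the path at ωB97M-V/def2-TZVP//B3LYP-D3(BJ)/def2-SVP in the gas phase in the series.

Beside the barriers we now write a quantity of another kind. Every member turns the same charged chain into the same neutral one. How does the energy of the whole step run through the twelve?

In rising order of the reaction energy in electronic energy between the minima at the two ends of the path at ωB97M-V/def2-TZVP//B3LYP-D3(BJ)/def2-SVP in the gas phase: the 2-furyl member, -27.1 kcal/mol, and the 4-cyanophenyl member, -26.7 kcal/mol, and the isopropyl member, -26.7 kcal/mol, and the 4-bromophenyl member, -26.6 kcal/mol, and the 4-chlorophenyl member, -26.6 kcal/mol, and the 3,5-difluorophenyl member, -26.4 kcal/mol, and the 3-cyanophenyl member, -26.4 kcal/mol, and the phenyl member, -26.4 kcal/mol, about the same; the acetyl member, -24.8 kcal/mol; the chloro member, -23.2 kcal/mol, and the fluoro member, -23.2 kcal/mol, and the pentafluorophenyl member, -22.4 kcal/mol, about the same.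

We leave that line on the board and turn to the saddle point itself. For what comes next, charges are IAO charges and bond orders are Wiberg bond orders in the IAO basis, at B3LYP-D3(BJ)/def2-SVP. Where on the path does the saddle point stand? In the calculation, the transition state is central in all twelve members.

Then the two bonds to H6, and we take the plain six-membered ring as our case: H6-C6 and H6-C10 are about equally far along at the transition state of the phenyl member. How evenly do the bonds change there? The same structure has a synchronicity of 0.98 at the transition state of the phenyl member, and the member we drew has a synchronicity of 0.99 at the transition state of the 2-furyl member.

How far has the transfer of H6 come, and does the atom on C8 touch that? We start with the plain six-membered ring: the two forming and breaking bonds have made 40% of their change in bond order on average at the transition state of the phenyl member. Now the halogens: the two forming and breaking bonds have made 44% of their change in bond order on average at the transition state of the fluoro member, and the two forming and breaking bonds have made 42% of their change in bond order on average at the transition state of the chloro member. The heavily fluorinated ring goes beside them: the two forming and breaking bonds have made 42% of their change in bond order on average at the transition state of the pentafluorophenyl member.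

One quantity remains, the charge on the two carbons between which H6 moves. What does the carbon that gives it up carry in three quite different members? The calculation puts -0.40 e on C6 at the transition state of the fluoro member, -0.36 e on C6 at the transition state of the phenyl member and -0.34 e on C6 at the transition state of the acetyl member.

And for the carbon that takes it up, in those same three members, we write 0.03 e on C10 at the transition state of the fluoro member, 0.04 e on C10 at the transition state of the phenyl member and 0.07 e on C10 at the transition state of the acetyl member.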